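The forecaster could see the two drawn molecules, the list of bonds that change, and the level and medium asked for; it could see no energy, no optimised geometry and no bond order. The reaction as drawn is `[H]/[N:4]=[NH+:6]\[CH2-:3].N[CH:7]=O>>N[C:7](=O)[CH2:3][NH:6][NH2:4]`. In the naming used from here on, partner A is `[H]/[N:4]=[NH+:6]\[CH2-:3]`, which bears C3, N4 and N6, and partner B is `N[CH:7]=O`, which bears C7 and H7. Partner A carries a formal negative charge on its methylene carbon C3, a formal positive charge on the central nitrogen N6, and a terminal nitrogen N4 with one hydrogen of its own. Partner B has a carbonyl carbon C7 that bears an amino group, an oxygen and the hydrogen H7. To reach the product `[NH2:4][NH:6][CH2:3][C:7](N)=O`, C3-C7 forms, N4-H7 forms and C7-H7 breaks. The reacting atoms C3, C7, H7, N4 and N6 then lie on a ring of five atoms at the saddle point.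

From these structures the forecaster reasoned that the negatively charged carbon would seek the carbonyl carbon as the only electrophilic site of the other molecule. It reasoned that the terminal nitrogen should be basic enough to take up the formyl hydrogen. The forecaster thought that the amino group would blunt the electrophilic character of the carbonyl carbon, and that this should add to the barrier. It argued that a charge-separated reactant of high energy should make the reaction run with a release of energy, and that the barrier should therefore stay within reach. The forecaster judged that passing a hydrogen to nitrogen across a ring of five atoms would carry a cost of its own, and it expected the barrier to sit accordingly. For the geometry, the forecaster pictured a carbon-carbon contact of the kind it thought usual for a nucleophilic carbon closing on a carbonyl carbon in a cyclic transition state. The formyl carbon-hydrogen bond was expected to be stretched and yet still in place. The forecaster concluded that making and breaking would each stand about midway, and it guessed a central transition state.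

The geometry comes before the energy. In the calculation the path runs in one stage, and the saddle point has a single imaginary frequency of 1332i cm-1. What moves in that mode can be told bond by bond: of the stretching of the three forming and breaking bonds in the imaginary mode, C7-H7 makes up 51%, of the stretching of the three forming and breaking bonds in the imaginary mode, N4-H7 makes up 48%, and of the stretching of the three forming and breaking bonds in the imaginary mode, C3-C7 makes up 1%. The new carbon-carbon contact is the first length to ask about. The optimised structure shows a C3-C7 distance of 2.22 Å at the transition state, against a C3-C7 distance of 1.54 Å at the product end of the path. The blind forecast of 2.25 Å for C3-C7 at the transition state is 0.03 Å longer than the calculated value and counts as a hit. Next comes the bond that holds H7 in partner B. It starts from a C7-H7 distance of 1.12 Å at the reactant end of the path and reaches a C7-H7 distance of 1.36 Å at the transition state. For this second length, the forecast of 1.32 Å for C7-H7 is 0.04 Å shorter than the calculated value and counts as a hit. On the other side of H7 the saddle point has an N4-H7 distance of 1.36 Å.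

How high does the saddle point lie? As a convention for the energies, barriers are counted from the separated molecules; unless something else is named they are given in electronic energy, in the gas phase, at M06-2X/def2-TZVP//B3LYP-D3(BJ)/def2-SVP. The cost of bending each molecule into its shape at the saddle point is split as follows: the electronic distortion energy of partner A at B3LYP-D3(BJ)/def2-SVP in the gas phase, 27.1 kcal/mol, is larger than that of partner B, 21.2 kcal/mol. Set against these two costs is an electronic interaction energy of -25.0 kcal/mol between the two distorted partners at the transition state at B3LYP-D3(BJ)/def2-SVP in the gas phase. Across the three functionals, with the saddle point and the minima on both sides kept as optimised at B3LYP-D3(BJ)/def2-SVP, the barrier in electronic energy above the separated molecules in the gas phase comes to 23.2 kcal/mol at B3LYP-D3(BJ)/def2-SVP, 26.3 kcal/mol at ωB97M-V/def2-TZVP and 27.2 kcal/mol at M06-2X/def2-TZVP. On the height of the barrier, the blind forecast of 27.0 kcal/mol for the barrier in electronic energy above the separated molecules at M06-2X/def2-TZVP//B3LYP-D3(BJ)/def2-SVP in the gas phase lies 0.2 kcal/mol under the calculated value and counts as a hit.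

There remains the question of where along the change the saddle point stands. For the quantities that speak to it, the bond orders are of Wiberg's kind, in the IAO basis and the charges are IAO charges, at B3LYP-D3(BJ)/def2-SVP. Bond by bond, C3-C7 has made 37% of its change in bond order at the transition state, N4-H7 has made 46% of its change in bond order, and C7-H7 has made 44% of its change in bond order. Over all three, on average the three forming and breaking bonds stand at 42% of their change in bond order, and the computed structure has a synchronicity of 0.93 at the transition state. As to the position of the saddle point, the blind forecast that the transition state would be central holds: this is a central transition state.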